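Here is today's step, and I want your eyes on the atoms that react: `C[C@H:5]1[CH:3]=[C:1](CC#N)[CH2:2][S:7]1(=O)=O>>C/[CH:5]=[CH:3]/[C:1](CC#N)=[CH2:2].O=[S:7]=O`. What sits on them? Start at C5: it carries a methyl group and one hydrogen, and it is the stereocentre of the drawn ring. Its neighbours in the ring are S7 on one side and C3 on the other. Now take C2, the other carbon on sulfur: a plain methylene, with two hydrogens and no other group. And S7 itself? It carries two oxygens, each drawn with a double bond, and it is bonded to C5 and C2. Between those two carbons lie C3 and C1, joined by the double bond of the ring. C3 bears only a hydrogen. C1 bears the side chain: a methylene that carries the cyano group. So the methyl group stands on C5 itself, while the cyanomethyl group stands on C1, the neighbour of C2. S7, C5, C3, C1 and C2 make up a ring of five atoms. You can see at once that the two carbons on sulfur are unlike: one is substituted, the other is not.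

As drawn, from left to right, this step is a cheletropic loss of sulfur dioxide from a 3-sulfolene to a diene.

What has to happen, then? Two bonds break, C5-S7 and C2-S7, and S7 departs with its two oxygens as sulfur dioxide, `O=S=O`. Does any new bond form between atoms that were apart? None does. The remaining changes lie within the four carbons of the ring. C5-C3 rises to a double bond. C1-C2 rises to a double bond. C3-C1 drops to a single bond. What stays as it was? The methyl group remains on C5, and the cyanomethyl group remains on C1. What you are left with is the open diene `[CH2:2]=[C:1](/[CH:3]=[CH:5]/C)CC#N`. Read along its chain and you meet C5, C3, C1 and C2, with a double bond at each end. The methyl group sits on the terminal carbon C5, and C2 is now a bare methylene end. Where along this path, then, does the saddle point stand, and how does this step compare with others of its class?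

How far a bond has come means the share that it has made of its change in Wiberg bond order between the path's two ends; energies are electronic, at B3LYP-D3(BJ)/def2-SVP, in the gas phase, counted from the minimum at the reactant end of the path. The barrier comes to 19.3 kcal/mol, the reaction energy to +1.6 kcal/mol. The saddle point has C5-S7 at 2.46 Å (bond order 0.27) and C2-S7 at 2.14 Å (bond order 0.44). There the two breaking bonds have come 53% of their way on the mean; in its class, 408 steps computed alike, the median is 54% and eight of ten lie between 50% and 58%: this step lies inside that span. Halved at the median of their reaction energies, +1.1 kcal/mol, these steps show a median of 54% at the saddle points of the half with the lower reaction energies and of 55% in the other half: within a point of each other: in this class the two halves do not part; this step is of the half with the higher reaction energies. Three classes, computed alike and ordered by their median reaction energies, each with that median and, behind it, the median of how far the bonds have come at its saddle points: 410 steps of the kind a 1,3-dipolar cycloaddition of a nitrile sulfide to an alkene: -33.6 kcal/mol, 27%; 165 steps of the kind a hetero-Diels-Alder reaction of a heterodiene with an alkene: -29.0 kcal/mol, 35%; this step's own class, 408 steps: +1.1 kcal/mol, 54%. On a next step of this step's class allow for 4 points to either side of the class's median: eight of ten or more of its steps lie within that. With the geometries unchanged, a better level, ωB97M-V/def2-TZVP, gives this step a barrier of 32.7 kcal/mol and a reaction energy of +14.1 kcal/mol. At ωB97M-V/def2-TZVP the median reaction energy for this step's class would be about +14 kcal/mol in place of +1.1 kcal/mol. At ωB97M-V/def2-TZVP the median reaction energy for the 1,3-dipolar cycloaddition of a nitrile sulfide to an alkene would be about -44 kcal/mol in place of -33.6 kcal/mol.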